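The forecaster could see the structures, the bonds that change, the level and the medium. It could see no number of the calculation.

The step as drawn is `[N:8](CC(C)C)(Cc1c(C#N)ccc(Cl)c1)[C@H]1CN(CCC1)C.C([CH2:5][Br:6])=C>>C=C[CH2:5][N@+:8](Cc1cc(Cl)ccc1C#N)(CC(C)C)[C@@H]1CCCN(C)C1.[Br-:6]`. N8 of the substrate carries an isobutyl group, a benzyl group and a ring carbon. C5 is the methylene carbon of the allyl bromide, bonded to Br6. N8-C5 forms and C5-Br6 breaks. In the product N8 bears a formal positive charge and Br6 stands alone as bromide.

The drawing shows a substitution of halide by a tertiary amine.

What height and what bond lengths could be reasoned from these structures? The forecaster reasoned that the developing charges would be poorly stabilised and that the climb should be steep. It expected a late saddle point. The forecaster thought the allyl group and the bromide leaving group would ease the step. The cyano and chloro substituents were expected to reduce the nucleophilicity of N8. The forecaster argued that the three groups around N8 should raise the barrier noticeably. The forecaster concluded that these effects would balance out in one figure for the barrier. The forecaster pictured a well-stretched C5-Br6 in the transition state. It expected N8-C5 to be somewhat longer than for an unhindered amine and to be well formed.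

OrbMol v2 (a neural network potential) produced both geometries and energies. The measure is gas-phase electronic energy, from the isolated molecules, save where noted.

How high is the step? The calculation gives a barrier of 26.7 kcal/mol. The blind guess of 13.0 kcal/mol for the barrier turned out 13.7 kcal/mol too low. The barrier belongs to a single initial conformer.

What angle do the three reacting atoms make? The optimised saddle point shows N8-C5-Br6 at 154° in the transition state.

How long is the forming bond? The charges and the Wiberg bond orders come from GFN2-xTB. The optimised structures show N8-C5 of length 1.53 Å in the path's last minimum. The saddle point brings an N8-C5 bond order of 0.35 at the transition state and an N8-C5 distance of 2.01 Å in the transition state. The forecast of 2.08 Å for N8-C5 proved 0.07 Å too long.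

How long is the breaking bond? The computed structures show C5-Br6 of length 1.96 Å at the path's start. The saddle point brings a C5-Br6 bond order of 0.42 at the saddle and a C5-Br6 distance of 2.62 Å at the transition state. The guess of 2.55 Å for C5-Br6 ended up 0.07 Å too short. The potential mimics ωB97M-V with def2-TZVPD.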